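`CO[C:4](=[CH2:5])[O:1][CH2:6][C:3](c1ccncc1)=[CH2:2]`

When a single group on C3 is exchanged and nothing else in the molecule is touched, what happens to the barrier, and what differs at the transition state? The case is a pair of rearrangements. The 4-pyridyl member runs as `CO[C:4](=[CH2:5])[O:1][CH2:6][C:3](c1ccncc1)=[CH2:2]>>CO[C:4]([CH2:5][CH2:2][C:3](c1ccncc1)=[CH2:6])=[O:1]`. The fluoro member runs as `CO[C:4]([O:1][CH2:6][C:3](F)=[CH2:2])=[CH2:5]>>CO[C:4](=[O:1])[CH2:5][CH2:2][C:3](F)=[CH2:6]`.

In both, C5-C2 forms and O1-C6 breaks, and the reacting atoms form a ring of six atoms: O1, C4, C5, C2, C3 and C6. On one side of that ring, C4-O1 rises to a double bond and C5-C4 drops to a single bond. On the other side, C3-C2 drops to a single bond and C6-C3 rises to a double bond. The group that varies sits on C3. That atom is itself no end of the forming or the breaking bond, yet it stands next to both: C2 gains a bond and C6 loses one. How high is the barrier in each member? Does the exchange show up at C2, at C6, or at both? Which of the two bonds has come further along?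

As for energies, the level is ωB97M-V/def2-TZVP//B3LYP-D3(BJ)/def2-SVP in the gas phase, the energies are given in electronic energy and a barrier is counted from the reactant at its lowest located minimum, unless something else is named. In the calculation, from the 4-pyridyl member to the fluoro member the barrier in electronic energy above the reactant at its lowest located minimum at ωB97M-V/def2-TZVP//B3LYP-D3(BJ)/def2-SVP in the gas phase goes up by 4.1 kcal/mol, from 25.9 kcal/mol to 30.0 kcal/mol. Beside that stands a second comparison of barriers: the barrier in electronic energy above the reactant at its lowest located minimum at B3LYP-D3(BJ)/def2-SVP in the gas phase for the 4-pyridyl member, 21.3 kcal/mol, is lower than that for the fluoro member, 23.8 kcal/mol.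

Both products still carry the group on C3, now on the double bond C6-C3, with the ester group at the other end of the chain: `C=C(CCC(=O)OC)c1ccncc1` and `C=C(F)CCC(=O)OC`. The end of the path has its own comparison: the reaction energy in electronic energy between the reactant and the product, each at its lowest located minimum at ωB97M-V/def2-TZVP//B3LYP-D3(BJ)/def2-SVP in the gas phase for the fluoro member, -38.4 kcal/mol, is lower than that for the 4-pyridyl member, -37.2 kcal/mol.

Now to the transition states themselves, where the ring has the shape of a boat in both members. For what comes next, the charges are IAO charges and the bond orders are of Wiberg's kind, in the IAO basis, at B3LYP-D3(BJ)/def2-SVP. On position along the path, the transition state is early in both members. At the two drawn bonds, the two members are about the same in the share of its change in bond order that C5-C2 has made, the share of its change in bond order that O1-C6 has made, the charge on C5 and the charge on O1, all at the transition state. Inside the fluoro member, at the transition state of the fluoro member, C5-C2 is less advanced than O1-C6.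

What differs lies at the two ring atoms next to C3. C2 is the end that gains a bond, and its charge is the next thing to read. The charge on C2 at the transition state of the fluoro member, -0.27 e, is more negative than that at the transition state of the 4-pyridyl member, -0.22 e. C6 is the end that loses its bond to O1. The charge on C6 at the transition state of the 4-pyridyl member, -0.09 e, is more positive than that at the transition state of the fluoro member, -0.14 e.

Does the charge on C6 at the transition state go along with the barrier in this pair?

In this pair the lower barrier in electronic energy above the reactant at its lowest located minimum at ωB97M-V/def2-TZVP//B3LYP-D3(BJ)/def2-SVP in the gas phase goes with the less negative charge on C6 at the transition state.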